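`O[C:6](O)=[CH2:3].C/[CH:4]=[N:2]/[H]`

H4-C4 is a bond of the imine `[H]/N=C/C`, and it breaks in the opening step. What else stands at that carbon? With labels the molecule reads `C/[CH:4]=[N:2]/[H]`. C4 carries a methyl group and H4 and is doubly bonded to N2, and N2 carries H2.

What is the partner? It is `C=C(O)O`, with labels `O[C:6]([OH:10])=[CH2:3]`. C6 bears two hydroxyl groups and is doubly bonded to the methylene carbon C3. One of the hydroxyl groups is made of O10 and H10.

What changes between the two sides of the first step? In step 1 C3-H4 and C6-H2 form and H4-C4 and H2-N2 break. On the reactant side H4 and H2 sit on the imine, one on carbon and one on nitrogen. On the product side the former H4 sits on C3 and the former H2 on C6. Each bond that forms and each bond that breaks here holds a hydrogen.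

Which molecules does that give? They are `CC#N` and `CC(O)O`. In `C[C:4]#[N:2]` C4 bears the methyl group alone, and the carbon-nitrogen bond that was drawn double in the imine is drawn triple. In `O[CH:6]([OH:10])[CH3:3]` C3 has become a methyl carbon and C6 carries the former H2 beside its two hydroxyl groups. C6-C3 drops to a single bond.

What does the saddle point between these two sides look like? The reacting atoms form a ring of six atoms. Around that ring the optimised structure has 1.42 Å for C3-H4 and 1.38 Å for C6-H2 and 1.33 Å for H4-C4 and 1.27 Å for H2-N2 at the saddle point of step 1.

How far has each bond changed in that one picture? By bond order is meant the Wiberg bond order in the IAO basis, by charge the IAO charge, at B3LYP-D3(BJ)/def2-SVP on the data set's geometries. The two forming bonds appear as C3-H4 with a bond order of 0.44 at the saddle point of step 1 and C6-H2 with a bond order of 0.40. The two breaking bonds appear as H4-C4 with a bond order of 0.50 and H2-N2 with a bond order of 0.51.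

And the two multiple bonds of the ring? The calculation finds C4-N2 with a bond order of 2.25 and C6-C3 with a bond order of 1.30.

Where does the charge sit? On the two carbons of the partner's double bond the charges are -0.36 e on C3 and 0.27 e on C6. On the imine's side of the ring stand 0.07 e on C4 and -0.30 e on N2.

What is a label worth once the text turns to the next step?

The labels are carried from one step into the next, so that an atom has one label throughout. Where a molecule has several like atoms, which of them gets the label is our convention, no finding.

What changes between the two sides of the second step? In step 2 C3-C4 and H10-N2 form and C6-C3 and O10-H10 break. The methyl carbon C3 has C6 as its neighbour on the reactant side and C4, the carbon of the cyano group, on the product side. H10 sits on O10 on the reactant side and on N2 on the product side. Here a carbon-carbon bond is given up and a carbon-carbon bond is made, and one hydrogen changes from oxygen to nitrogen.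

Which molecules does that give? They are `O=CO` and `C[C:4]([CH3:3])=[NH:2]`. In `O[CH:6]=[O:10]` C6 carries the former H2 and one hydroxyl group. C6-O10 rises to a double bond. In `C[C:4](=[NH:2])[CH3:3]` C4 carries two methyl groups, one of them C3, and is doubly bonded to N2, which bears the former H10. The carbon-nitrogen bond drawn triple on the reactant side is drawn double in this product.

What does this saddle point look like? Here too the reacting atoms form a ring of six atoms. Its four changing distances come out as 2.25 Å for C3-C4 and 1.30 Å for H10-N2 and 2.23 Å for C6-C3 and 1.17 Å for O10-H10 at the saddle point of step 2.

How far has each bond changed there? For the forming bonds the analysis has C3-C4 with a bond order of 0.35 and H10-N2 with a bond order of 0.41. For the breaking bonds it has C6-C3 with a bond order of 0.40 and O10-H10 with a bond order of 0.45. The two bonds that change only their order show C6-O10 with a bond order of 1.35 and C4-N2 with a bond order of 2.46.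

What charge does the methyl carbon bear between its two neighbours? The ring holds -0.60 e on C3, flanked by 0.37 e on C6 and 0.20 e on C4.

What has changed over the whole chain of steps?

From the first structure to the last, by the labels: C3-H4, C6-H2, C3-C4 and H10-N2 are there at the end and were not at the start; H4-C4, H2-N2, C6-C3 and O10-H10 were there at the start and are not at the end.

How high do the two saddle points lie, and where do the product sides lie?

What is given here are electronic energies, without zero-point or thermal corrections, at B3LYP-D3/TZVP in the gas phase, and a barrier counts from the side before its step, each molecule optimised on its own.

Bond orders and charges are ours, at B3LYP-D3(BJ)/def2-SVP on the RGD1 data set's geometries; the energies, at B3LYP-D3/TZVP, are the set's own; it tied each saddle point to its reaction by a trained classifier and reports no path followed from any of them at a DFT level.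

The data set computed each step by itself, as a separate entry. Laying them end to end is our doing: one entry's product side is the next entry's reactant side, and its energies in the two entries agree within 0.05 kcal/mol. Nothing in the numbers says that a molecule would take this road.

Step by step, in kcal/mol from the starting molecules, a minus sign for below: barrier 35.3, saddle point 35.3, products -23.8; barrier 65.6, saddle point 41.8, products -28.8.

The next two statements concern the side that lies between the two saddle points. The way on from the products of step 1, 65.6 kcal/mol to get over step 2's saddle point, is higher than the way back, 59.1 kcal/mol to get over step 1's. The products of step 1 lie 23.8 kcal/mol below the starting molecules; step 2's barrier is 65.6 kcal/mol; so its saddle point lies 41.8 kcal/mol above the starting molecules.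

The remaining statements are about the chain of steps as a whole. No point of this chain lies higher than the saddle point of step 2, 41.8 kcal/mol above the starting molecules. The largest barrier, 65.6 kcal/mol, is step 2's, and no rise to a later saddle point is larger: judged by electronic energy, step 2 is the slowest step of this chain. This chain ends 28.8 kcal/mol below the starting molecules.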